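Trimethylsilyl member: `C[Si](C)(C)[C:6](=[CH2:8])[CH2:2][O:3][C:7]#[N:5]>>C[Si](C)(C)[C:6]([CH2:8][N:5]=[C:7]=[O:3])=[CH2:2]`. Methoxy member: `CO[C:6](=[CH2:8])[CH2:2][O:3][C:7]#[N:5]>>CO[C:6]([CH2:8][N:5]=[C:7]=[O:3])=[CH2:2]`. Taken from left to right as drawn, the one reaction is a [3,3]-sigmatropic rearrangement of an allylic cyanate or thiocyanate to an isocyanate or isothiocyanate and so is the other.

The trimethylsilyl member and the methoxy member share one chain of six labelled atoms, C8, C6, C2, O3, C7 and N5, and the labels mean the same in both. Left-hand side of each: an allylic cyanate. A double bond joins C6 to the methylene end C8, the methylene carbon C2 links C6 to O3, and O3 carries the cyano group, with C7 triple-bonded to N5. Right-hand side of each: an allylic isocyanate. C2 is now the methylene end, C8 is the methylene carbon, and C8 carries N5, with C7 between N5 and O3.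

Bond changes, the same for both: N5-C8 forms and O3-C2 breaks. C6-C8 drops to a single bond, C2-C6 rises to a double bond, and C7-O3 rises to a double bond. N5-C7 is triple on the left and double on the right.

The one changed group is on C6: trimethylsilyl, attached through silicon, in the trimethylsilyl member; methoxy, attached through oxygen, in the methoxy member. On each side it stands on C6, an atom whose bonds change, and C2 and C8, the carbons of the broken and new bonds, are its neighbours' positions, one atom along.

A reaction energy is, for both members, the difference between the reactant and the product, each at its lowest located minimum, left-hand side subtracted from right-hand side; only the level changes; the reaction energies stay electronic and in the gas phase; structures are not part of the comparison: reactants and products are those optimised at B3LYP-D3(BJ)/def2-SVP for both levels; lower means more negative or less positive, and a lower member is named only where the two differ by more than 1.0 kcal/mol. The trimethylsilyl member's reaction energy at B3LYP/def2-SVP amounts to -29.9 kcal/mol, the methoxy member's to -32.3 kcal/mol; the methoxy member's reaction energy is the lower of the two, by 2.4 kcal/mol. The trimethylsilyl member has a reaction energy of -30.0 kcal/mol at B3LYP-D3(BJ)/def2-SVP, the methoxy member one of -32.5 kcal/mol; the two differ by 2.5 kcal/mol, with the methoxy member the lower. On paper, the methoxy member's reaction forwards and the trimethylsilyl member's backwards add up to an exchange, whose energy is the methoxy member's reaction energy less the trimethylsilyl member's. On going from B3LYP/def2-SVP to B3LYP-D3(BJ)/def2-SVP the reaction energy of the trimethylsilyl member shifts by -0.1 kcal/mol, the one of the methoxy member by -0.2 kcal/mol; the difference between the two changes by 0.1 kcal/mol, from -2.4 kcal/mol to -2.5 kcal/mol. In this class, where 206 pairs of 148 reactions are counted, the median sizes are 1.0 kcal/mol for the shift of a reaction energy and 0.7 kcal/mol for the change of a difference; in eight pairs out of ten the change stays at 1.4 kcal/mol or less; of 144 pairs with a lower member at B3LYP/def2-SVP, that member is still the lower at B3LYP-D3(BJ)/def2-SVP in 125, the other one in none, and the call is too close in 19; that count includes this pair. On a further pair from this class, take the difference as it stands at B3LYP/def2-SVP and use that value at B3LYP-D3(BJ)/def2-SVP: eight pairs out of ten stay within 1.4 kcal/mol; of the 144 ranked pairs the ranking survives in 125; one reaction energy alone shifts by 1.0 kcal/mol in the median, more than the 0.7 kcal/mol of a difference but short of double; agreement between the two settings is counted; the accuracy of either level is a separate matter. This pair's own difference changes by 0.1 kcal/mol between the two settings, within the rule's 1.4 kcal/mol; the ranking is the same both times: the methoxy member lies lower at B3LYP/def2-SVP and at B3LYP-D3(BJ)/def2-SVP.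

How often such an estimate holds was counted on some computed cases of the class; for further cases it may hold less often.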